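`COC(=O)C[c:3]1[n:6][n:4][n:7](-c2ccccc2)[n:9]1`

I start with the ring. The reactant holds a five-membered ring of one carbon and four nitrogens. C3 carries a methylene group, and that methylene carries the methyl ester. N7 carries a phenyl group. N9 sits between C3 and N7, and N6 and N4 make up the other side of the ring. The step as drawn is `COC(=O)C[c:3]1[n:6][n:4][n:7](-c2ccccc2)[n:9]1>>COC(=O)C[C:3]#[N+:9][N-:7]c1ccccc1.[N:6]#[N:4]`. I commit to what the drawing demands. C3-N6 breaks and N7-N4 breaks. N6 and N4 leave as dinitrogen. C3, N9 and N7 remain as a chain, with a triple bond from C3 to N9, positive charge on N9 and negative charge on N7. As drawn, from left to right, this step is a loss of dinitrogen from a 2,5-disubstituted tetrazole to a nitrile imine.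

How high is the climb? The forecaster reasoned that the ring was stable and the dipole costly. It thought that breaking two bonds at once would add to the cost. The forecaster expected the phenyl group on N7 to ease the barrier by spreading the negative charge developing there. The ester-bearing methylene on C3 should have little effect, since it would be unconjugated with the forming triple bond.

And the end of the step? The forecaster reasoned that the strong triple bond of dinitrogen would repay a good deal of what the ring and the charge separation cost. The products should still lie above the reactant in electronic energy, and phenyl conjugation on N7 should limit the gap.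

Now I need a number. What follows is electronic energy at ωB97M-V/def2-TZVP on geometries from B3LYP-D3(BJ)/def2-SVP in the gas phase wherever nothing else is named, with each barrier counted from the reactant at its lowest located minimum.

The climb to the saddle point comes out as a barrier of 47.4 kcal/mol in electronic energy above the reactant at its lowest located minimum at ωB97M-V/def2-TZVP//B3LYP-D3(BJ)/def2-SVP in the gas phase. The blind forecast of 40.0 kcal/mol for the barrier in electronic energy above the reactant at its lowest located minimum at ωB97M-V/def2-TZVP//B3LYP-D3(BJ)/def2-SVP in the gas phase was 7.4 kcal/mol too low.

I go on to the other kinds of energy, one at a time. Zero-point energy comes in first, with a barrier of 43.7 kcal/mol in electronic energy with zero-point energy above the reactant at its lowest located minimum at ωB97M-V/def2-TZVP//B3LYP-D3(BJ)/def2-SVP in the gas phase. The enthalpy of activation is the heat needed at constant pressure to bring the reactant to the saddle point. For that quantity I write a barrier of 44.4 kcal/mol in enthalpy above the reactant at its lowest located minimum at ωB97M-V/def2-TZVP//B3LYP-D3(BJ)/def2-SVP in the gas phase. Free energy comes next, with a barrier of 42.7 kcal/mol in free energy (harmonic, 1 atm) above the reactant at its lowest located minimum at ωB97M-V/def2-TZVP//B3LYP-D3(BJ)/def2-SVP in the gas phase. The treatment of low modes brings a barrier of 43.1 kcal/mol in free energy (low modes after Grimme, 1 atm) above the reactant at its lowest located minimum at ωB97M-V/def2-TZVP//B3LYP-D3(BJ)/def2-SVP in the gas phase. Then I change the standard state. The harmonic treatment gives a barrier of 42.7 kcal/mol in free energy (harmonic, 1 M) above the reactant at its lowest located minimum at ωB97M-V/def2-TZVP//B3LYP-D3(BJ)/def2-SVP in the gas phase. The treatment of low modes gives a barrier of 43.1 kcal/mol in free energy (low modes after Grimme, 1 M) above the reactant at its lowest located minimum at ωB97M-V/def2-TZVP//B3LYP-D3(BJ)/def2-SVP in the gas phase.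

Where does the step lead? The path ends with a reaction energy in electronic energy between the minima at the two ends of the path at ωB97M-V/def2-TZVP//B3LYP-D3(BJ)/def2-SVP in the gas phase that comes to 20.3 kcal/mol. I also note a reaction energy in electronic energy between the minima at the two ends of the path at B3LYP-D3(BJ)/def2-SVP in the gas phase that comes to 17.4 kcal/mol. The calculation adds a reaction energy in electronic energy between the separate, relaxed molecules of the two sides at ωB97M-V/def2-TZVP//B3LYP-D3(BJ)/def2-SVP in the gas phase that comes to 22.8 kcal/mol. The blind forecast of 8.0 kcal/mol for the reaction energy in electronic energy between the separate, relaxed molecules of the two sides at ωB97M-V/def2-TZVP//B3LYP-D3(BJ)/def2-SVP in the gas phase was 14.8 kcal/mol too low.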